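I start with what is drawn. The dipole is `[CH2:3]=[N+:4]=[N-:9]`: a methylene end C3, a central N4 with the positive formal charge, a terminal N9 with the negative one. The alkene is `[CH2:6]=[C:1](C)NC(C)=O`. C1 carries a methyl group and the nitrogen of an acetamido group. C6 carries only hydrogens. C3-C1 forms and N9-C6 forms. The reacting atoms make a ring of five at the transition state. The product `CC(=O)N[C:1]1(C)[CH2:3][N:4]=[N:9][CH2:6]1` has C1 between two ring methylene groups, with four non-hydrogen neighbours.

Now the expectation, before any number. The forecaster reasoned that the amide nitrogen feeds electron density into the alkene toward C6. It thought the pairing of C3 with C1 was electronically sensible. It also expected an alkene with such a donor to be a sluggish partner for this dipole. The forecaster argued that bonding at the doubly substituted C1 would cost extra, and that the amide would have to twist out of conjugation. The barrier was expected to lie above that of an unsubstituted alkene. For the reaction energy, the forecaster reasoned that two pi bonds would be traded for two sigma bonds with a large release of energy. It expected the lost enamide conjugation and the quaternary ring carbon to trim that release.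

I need an energy, and a convention with it: unless something else is named, an energy here is an electronic energy at ωB97M-V/def2-TZVP on geometries from B3LYP-D3(BJ)/def2-SVP in the gas phase, and a barrier is counted from the separated molecules. For this saddle point I commit to a barrier of 17.9 kcal/mol in electronic energy above the separated molecules at ωB97M-V/def2-TZVP//B3LYP-D3(BJ)/def2-SVP in the gas phase. The blind forecast of 20.0 kcal/mol for the barrier in electronic energy above the separated molecules at ωB97M-V/def2-TZVP//B3LYP-D3(BJ)/def2-SVP in the gas phase came out 2.1 kcal/mol too high. On the other side of the step, the blind forecast of -37.0 kcal/mol for the reaction energy in electronic energy between the separate, relaxed molecules of the two sides at ωB97M-V/def2-TZVP//B3LYP-D3(BJ)/def2-SVP in the gas phase came out 0.9 kcal/mol too low, which counts as a hit.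

Next, the kind of energy. I go one rung at a time. Going from electronic energy to electronic energy with zero-point energy at B3LYP-D3(BJ)/def2-SVP in the gas phase raises the barrier, counted from the separated molecules, by 1.7 kcal/mol. Then the thermal terms: going from electronic energy to enthalpy at B3LYP-D3(BJ)/def2-SVP in the gas phase moves the barrier, counted from the separated molecules, by 0.7 kcal/mol, which counts as about the same. Then the free energy: going from electronic energy to free energy (harmonic, 1 atm) at B3LYP-D3(BJ)/def2-SVP in the gas phase raises the barrier, counted from the separated molecules, by 14.4 kcal/mol. The standard state of a free energy for dissolved species fixes each species at unit molar concentration in place of unit pressure. With that state, the same saddle point has a barrier of 30.4 kcal/mol in free energy (harmonic, 1 M) above the separated molecules at ωB97M-V/def2-TZVP//B3LYP-D3(BJ)/def2-SVP in the gas phase. Treating the low modes differently, I get a barrier of 30.0 kcal/mol in free energy (low modes after Grimme, 1 M) above the separated molecules at ωB97M-V/def2-TZVP//B3LYP-D3(BJ)/def2-SVP in the gas phase.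

Now other levels on fixed geometries: with the saddle point and the minima on both sides kept as optimised at B3LYP-D3(BJ)/def2-SVP, the barrier in electronic energy above the separated molecules in the gas phase comes to 15.1 kcal/mol at B3LYP-D3(BJ)/def2-SVP, 16.5 kcal/mol at M06-2X/6-311+G(d,p), 14.3 kcal/mol at PBE0-D3(BJ)/def2-SVP, 17.9 kcal/mol at ωB97X-D/def2-SVP and 17.9 kcal/mol at ωB97M-V/def2-TZVP.

The medium comes at the end. Going from the gas phase to the SMD (solvation model based on density) continuum model of toluene at B3LYP-D3(BJ)/def2-SVP, in electronic energy, moves the barrier, counted from the separated molecules, by 0.5 kcal/mol, which counts as about the same. For the other solvent, going from the gas phase to the SMD (solvation model based on density) continuum model of acetonitrile at B3LYP-D3(BJ)/def2-SVP, in electronic energy, raises the barrier, counted from the separated molecules, by 1.2 kcal/mol.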